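What can be read off the drawing before any energy is asked for? The reactant `Oc1ccc([C:4](/[CH:7]=[CH:2]\[CH:5]=[CH2:9])=[CH2:8])cc1` is an open chain of six labelled carbons, C8, C4, C7, C2, C5 and C9, drawn with three double bonds. C4 carries the hydroxyphenyl ring; C8 and C9 are methylene ends, and C7, C2 and C5 each bear one hydrogen. The product `Oc1ccc([C:4]2=[CH:7][CH:2]=[CH:5][CH2:9][CH2:8]2)cc1` has a six-membered ring made of the same carbons, with the hydroxyphenyl ring still on C4.

Which bonds have to change? C9-C8 forms, and it joins the two methylene ends. C9-C5 drops to a single bond, C2-C7 drops to a single bond, and C4-C8 drops to a single bond. C5-C2 rises to a double bond and C7-C4 rises to a double bond. The hydroxyl group and the ring that bears it are drawn the same on both sides.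

What must be fixed before a barrier means anything? In what follows, energies are given in electronic energy at B3LYP-D3(BJ)/def2-SVP in the gas phase, unless something else is named, and a barrier is counted from the reactant at its lowest located minimum. The saddle point and the minima on both sides were optimised at B3LYP-D3(BJ)/def2-SVP; every other level named below is a single point on those structures.

How high is the barrier at each level? As to that, with the saddle point and the minima on both sides kept as optimised at B3LYP-D3(BJ)/def2-SVP, the barrier in electronic energy above the reactant at its lowest located minimum in the gas phase comes to 23.9 kcal/mol at B3LYP-D3(BJ)/def2-SVP, 24.4 kcal/mol at B3LYP/def2-SVP, 24.9 kcal/mol at B3LYP-D3(BJ)/def2-TZVP, 26.5 kcal/mol at M06-2X/6-311+G(d,p), 25.6 kcal/mol at M06-2X/6-31G(d) and 23.2 kcal/mol at PBE0-D3(BJ)/def2-TZVP.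

And how does the ring closure end in energy? At the geometry's own level the calculation finds a reaction energy in electronic energy between the separate, relaxed molecules of the two sides at B3LYP-D3(BJ)/def2-SVP in the gas phase that comes to -21.4 kcal/mol. With the other basis set comes a reaction energy in electronic energy between the separate, relaxed molecules of the two sides at B3LYP-D3(BJ)/def2-TZVP//B3LYP-D3(BJ)/def2-SVP in the gas phase that comes to -17.9 kcal/mol.

What does the dispersion term contribute to the barrier? Here, at B3LYP-D3(BJ)/def2-SVP, in electronic energy, the D3(BJ) dispersion term moves the barrier, counted from the reactant at its lowest located minimum, by 0.4 kcal/mol, which counts as about the same.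

How do the other levels stand against the geometry's own? To begin, set against B3LYP-D3(BJ)/def2-SVP, B3LYP-D3(BJ)/def2-TZVP//B3LYP-D3(BJ)/def2-SVP moves the barrier, counted from the reactant at its lowest located minimum, by 1.0 kcal/mol, which counts as about the same, both in electronic energy in the gas phase. Next, set against B3LYP-D3(BJ)/def2-SVP, M06-2X/6-311+G(d,p)//B3LYP-D3(BJ)/def2-SVP raises the barrier, counted from the reactant at its lowest located minimum, by 2.6 kcal/mol, both in electronic energy in the gas phase. Then, set against B3LYP-D3(BJ)/def2-SVP, M06-2X/6-31G(d)//B3LYP-D3(BJ)/def2-SVP raises the barrier, counted from the reactant at its lowest located minimum, by 1.7 kcal/mol, both in electronic energy in the gas phase. Finally, set against B3LYP-D3(BJ)/def2-SVP, PBE0-D3(BJ)/def2-TZVP//B3LYP-D3(BJ)/def2-SVP moves the barrier, counted from the reactant at its lowest located minimum, by 0.7 kcal/mol, which counts as about the same, both in electronic energy in the gas phase.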